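Look at the two molecules with me before anything moves. The first partner is `C/[N:2]=[O+:6]/[CH2-:9]`. Its nitrogen N2 carries a methyl group and is drawn with a double bond to O6. That oxygen bears the formal positive charge, and the methylene carbon C9 next to it bears the formal negative charge. The second partner is `O=[CH:4][CH3:7]`. Here C4 is the carbonyl carbon, with one hydrogen and the carbonyl oxygen on it, and C7 is the methyl carbon attached to it.

Now the product, `C[N:2]([O:6][CH2:9][CH3:7])[CH:4]=O`. What has happened to the atoms? N2 is bonded to C4, which keeps its oxygen and its hydrogen. The methyl carbon C7 has left C4 and sits on C9, so an ethyl group hangs on O6. Read as a list: N2-C4 forms, C9-C7 forms, and C7-C4 breaks. The reacting atoms N2, O6, C9, C7 and C4 make up a ring of five atoms at the transition state.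

That leaves you with three questions. Do these bonds change together or one after the other? Where on the path does the transition state lie? And how high is it?

Two conventions, and then we walk. On the energies, the level is B3LYP-D3(BJ)/def2-SVP in the gas phase and the energies are given in electronic energy, unless something else is named; a barrier is counted from the complex of the two partners. On the bonds, bond orders are Wiberg bond orders in the IAO basis.

Start near the reactant end and keep your eye on the nitrogen and the carbonyl carbon, and on where the methyl group stands: at 24% of the stretch of the path in which the bonds change the electronic energy at B3LYP-D3(BJ)/def2-SVP in the gas phase is 19.0 kcal/mol above the complex of the two partners, with C9-C7 at 2.79 Å (bond order 0.02), N2-C4 at 1.86 Å (0.43), C7-C4 at 1.56 Å (0.95).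

What about the sequence? In the calculation, along the path N2-C4 changes before C7-C4. For the other new bond, along the path C9-C7 lags behind N2-C4.

Now look for the top of the path. As for its place, the transition state lies at 52% of the stretch of the path in which the bonds change. How high is it? The computed climb is a barrier of 31.7 kcal/mol in electronic energy above the complex of the two partners at B3LYP-D3(BJ)/def2-SVP in the gas phase. Single-point energies on the same geometries give a barrier of 30.4 kcal/mol in electronic energy above the complex of the two partners at ωB97M-V/def2-TZVP//B3LYP-D3(BJ)/def2-SVP in the gas phase.

Last, go to the product end. Look at the methyl carbon C7 between its old neighbour C4 and its new neighbour C9, and at the bond from the nitrogen to the carbonyl carbon: at 100% of the stretch of the path in which the bonds change the electronic energy at B3LYP-D3(BJ)/def2-SVP in the gas phase is 30.8 kcal/mol below the complex of the two partners, with C9-C7 at 1.80 Å (bond order 0.94), N2-C4 at 1.39 Å (1.15), C7-C4 at 2.39 Å (0.04).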